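`C[O:7][C:6][O:1]C.C[SiH3:9]`

C6-Si9 and C6-H9 have to be made and Si9-H9 has to be broken in `C[O:7][C:6][O:1]C.C[SiH3:9]>>C[O:7][C@@H:6]([O:1]C)[SiH2:9]C`.

As drawn, from left to right, this step is an insertion of a singlet carbene into the Si-H bond of a hydrosilane.

What sits at the reacting atoms on the left? In the carbene `C[O:7][C:6][O:1]C`, C6 has two neighbours, O7 and O1, and carries no hydrogen; each of these oxygens bears a methyl group. In the hydrosilane `C[SiH3:9]`, Si9 bears one methyl group and three hydrogens, and H9 is the one of the three that moves.

What stands on the right? The two molecules of the left have become one, `C[O:7][CH:6]([O:1]C)[SiH2:9]C`. C6 is bonded to four atoms here: O7, O1, Si9 and the former H9. It bears two methoxy groups, alike as drawn, along with one hydrogen and the silicon. Si9 is bonded to C6, a methyl group and two hydrogens.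

Each reaction energy is taken between the separate, relaxed molecules of the two sides; only the level of the energy changes: the geometries are those of B3LYP-D3(BJ)/def2-SVP; the comparison is of electronic energies in the gas phase.

From B3LYP/def2-SVP to B3LYP-D3(BJ)/def2-SVP this step's reaction energy goes from -37.6 kcal/mol to -42.7 kcal/mol: the reaction energy shifts by -5.1 kcal/mol.

Over 39 counted steps of this class, shifts run from -8.3 kcal/mol to -5.0 kcal/mol in eight cases of ten, with a median of -6.7 kcal/mol; this step, one of those counted, lies inside that span.

For a further step in this class, the estimate of the reaction energy at B3LYP-D3(BJ)/def2-SVP is the value at B3LYP/def2-SVP less 6.7 kcal/mol, give or take 1.7 kcal/mol, as far as that span reaches from the median; the margin is on the shift between the two levels alone, not on how accurate either level is.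

On this step: -37.6 kcal/mol less 6.7 kcal/mol gives -44.3 kcal/mol; the calculation at B3LYP-D3(BJ)/def2-SVP has -42.7 kcal/mol, 1.6 kcal/mol away, inside the margin.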